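In the case discussed here the forecaster had the drawn structures and the bonds that change before it, and no computed number: neither a barrier nor a length. The step as drawn is `n1[c:7](c(N(C)C)c(C(=O)c2cc(ccc2)N(C)C)c(CC)c1C)[O-:6].C[CH2:4][Br:5]>>[O:6]([c:7]1nc(c(CC)c(c1N(C)C)C(=O)c1cc(ccc1)N(C)C)C)[CH2:4]C.[Br-:5]`. The drawing shows a halide displacement at carbon by an aryloxide. The ring is six-membered and holds one nitrogen. The ring carbon C7 bears O6, which carries the formal negative charge. A dimethylamino group sits on the ring carbon next to C7, and a ketone group links the ring to a second aryl ring with another dimethylamino group. C4 is the methylene carbon of the ethyl group and holds Br5. Between the two sides of the equation, O6-C4 forms and C4-Br5 breaks.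

The forecaster reasoned that O6 should be a weaker nucleophile than a simple alkoxide. It thought that the charge on oxygen would be shared with the ring nitrogen and the ring. It expected the ketone group to draw off further density. The forecaster judged that the methyl group on C4 would add to the barrier. It expected bromide to be a good leaving group. The forecaster concluded that the barrier should stand above that for a bare alkoxide. It reasoned that a delocalized oxygen nucleophile would need a fairly close approach to begin displacing bromide. The forecaster expected the forming bond at the transition state to lie above its final length. It expected the carbon-bromine bond there to be stretched beyond its length in the reactant.

A neural network potential named OrbMol v2 supplied both energies and geometries. Values are gas-phase electronic energy, measured from the complex of both partners, save where noted. How high is the step? The computation returns a 15.0 kcal/mol barrier. The blind forecast of 15.0 kcal/mol for the barrier came out right to the printed digit. A single initial conformer underlies the barrier.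

Now the forming bond. The product holds O6-C4 measuring 1.46 Å at the path's end, and the saddle point has an O6-C4 separation of 2.07 Å at the saddle point. The guess of 2.00 Å for O6-C4 was 0.07 Å too short.

GFN2-xTB gave charges and Wiberg bond orders. Around O6 the calculation returns O6-C4 with a bond order of 0.32 at the saddle beside C7-O6 with a bond order of 1.36. On the charge between the reactants, the substrate has given up charge at the transition state, and the bromoethane has taken up charge at the saddle point. The geometry at C4 comes next, with O6-C4-Br5 at 164° in the transition state.

There remains the carbon-bromine bond. The saddle point carries C4-Br5 with a bond order of 0.51 at the transition state. The reactant has C4-Br5 measuring 1.98 Å at the path's reactant end, and the optimised transition state has C4-Br5 of length 2.46 Å at the transition state. The forecast of 2.38 Å for C4-Br5 was 0.08 Å too short. The potential imitates ωB97M-V in def2-TZVPD.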